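`O=[C:9]=[CH:6]Cl.COC(=O)OC[CH:8]=[O:2]`

Both reactions join the same ketene, `O=[C:9]=[CH:6]Cl`, to an aldehyde, and in both the carbon next to the aldehyde carbon C8 is a methylene. What differs is what that methylene carries. In the methoxycarbonyloxy member, `COC(=O)OC[CH:8]=[O:2]`, it bears an oxygen atom of a carbonate group; in the methoxymethyl member, `COCC[CH:8]=[O:2]`, it bears a second methylene, and the ether oxygen stands on that one. The change therefore lies beyond the carbon next to C8 and touches no reacting atom. The reacting atoms are the same in both members: C6-C8 and C9-O2 form, while C6-C9 and C8-O2 each drop to a single bond. Each product as drawn holds a four-membered ring with one oxygen atom in it.

The forecaster reasoned that O2 would attack C9 as a nucleophile. It reasoned that the carbonate group would pull density away from O2 and would make the aldehyde a weaker nucleophile. The forecaster expected the ether oxygen of the methoxymethyl group to act much more weakly from its place one carbon further off. The forecaster expected the methoxymethyl member to have the lower barrier. It judged that the gap would stem from a one-carbon shift of an inductive oxygen and would involve no change in the bond-forming pattern.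

Unless something else is named, an energy here is an electronic energy at ωB97M-V/def2-TZVP on geometries from B3LYP-D3(BJ)/def2-SVP in the gas phase, and a barrier is counted from the separated molecules. On the direction, the blind forecast that the methoxymethyl member would have the lower barrier holds: the barrier in electronic energy above the separated molecules at ωB97M-V/def2-TZVP//B3LYP-D3(BJ)/def2-SVP in the gas phase for the methoxycarbonyloxy member, 16.7 kcal/mol, is higher than that for the methoxymethyl member, 14.9 kcal/mol. The blind forecast of 2.0 kcal/mol for the gap by which the methoxymethyl member would lie below the other, both barriers taken in electronic energy above the separated molecules at ωB97M-V/def2-TZVP//B3LYP-D3(BJ)/def2-SVP in the gas phase, came out 0.2 kcal/mol too large, which counts as a hit. Stated from one member to the other, the barrier in electronic energy above the separated molecules at ωB97M-V/def2-TZVP//B3LYP-D3(BJ)/def2-SVP in the gas phase of the methoxymethyl member lies 1.8 kcal/mol below that of the methoxycarbonyloxy member. For comparison, the barrier in electronic energy above the separated molecules at B3LYP-D3(BJ)/def2-SVP in the gas phase for the methoxymethyl member, 9.2 kcal/mol, is lower than that for the methoxycarbonyloxy member, 11.8 kcal/mol.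

Turning to the transition states, by bond order is meant the Wiberg bond order in the IAO basis, by charge the IAO charge, at B3LYP-D3(BJ)/def2-SVP. The transition state is early in both members. The bond to ask about next is C9-O2, the one that the aldehyde oxygen makes to the ketene. The share of its change in bond order that C9-O2 has made at the transition state of the methoxycarbonyloxy member, 36%, is smaller than that at the transition state of the methoxymethyl member, 46%. For the remaining reacting centres, the two members are about the same in the share of its change in bond order that C6-C8 has made, the charge on C6, the charge on C9 and the charge on C8, all at the transition state. Where the step ends, the reaction energy in electronic energy between the separate, relaxed molecules of the two sides at ωB97M-V/def2-TZVP//B3LYP-D3(BJ)/def2-SVP in the gas phase for the methoxycarbonyloxy member, -39.2 kcal/mol, and that for the methoxymethyl member, -40.0 kcal/mol, are about the same. Back at O2, the charge on O2 at the transition state of the methoxycarbonyloxy member, -0.40 e, is more negative than that at the transition state of the methoxymethyl member, -0.36 e.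

Does the charge on O2 go along with the barrier in this pair?

In this pair the lower barrier in electronic energy above the separated molecules at ωB97M-V/def2-TZVP//B3LYP-D3(BJ)/def2-SVP in the gas phase goes with the less negative charge on O2 at the transition state.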